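Start with what hangs on the ring in `C[C@@H:7]1[CH:3]=[C:5](c2ccc([N+](=O)[O-])cc2)[CH2:4][C:1]1=[O:9]>>C/[CH:7]=[CH:3]\[C:5](c1ccc([N+](=O)[O-])cc1)=[CH2:4].[C-:1]#[O+:9]`. The molecule on the left is a five-membered ring of C1, C7, C3, C5 and C4, with the ketone carbon C1 doubly bonded to O9. One ring neighbour of C1 is C7, which carries a methyl group and one hydrogen and is the stereocentre of the molecule. The other ring neighbour of C1 is C4, a methylene carbon with two hydrogens and no other group. C3 carries one hydrogen and is doubly bonded to C5. C5 carries the aryl group, a phenyl ring with a nitro group para to the point of attachment. The methyl group therefore stands on C7 itself, while the aryl group stands on the carbon next to C4.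

As drawn, from left to right, this step is a cheletropic loss of carbon monoxide from a cyclic ketone to a diene.

Two bonds break, C7-C1 and C4-C1, and these are the two ring bonds at the ketone carbon. C1 leaves with O9 as carbon monoxide, `[C-:1]#[O+:9]`, and in that small molecule C1-O9 rises to the triple bond as drawn. No new bond joins two atoms that were apart in the ketone. The four ring carbons that stay behind now make an open chain, the diene `[CH2:4]=[C:5](/[CH:3]=[CH:7]\C)c1ccc([N+](=O)[O-])cc1`. In it C7-C3 rises to a double bond and C5-C4 rises to a double bond, while C3-C5 drops to a single bond. The one double bond of the ring carbons has become two, one at each end of the chain. C4 is now a terminal methylene carbon. C7 carries its methyl group and one hydrogen and is no longer a stereocentre, and the C7-C3 double bond is drawn cis, with the methyl group and C5 on the same side. The aryl group stays on C5, an inner carbon of the diene, and none of its own bonds changes. As drawn, the two bonds that break differ in one respect: C7-C1 runs to a carbon bearing a methyl group, C4-C1 to a carbon bearing two hydrogens.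

How far a bond has come means the share that it has made of its change in Wiberg bond order between the path's two ends; energies are electronic, at B3LYP-D3(BJ)/def2-SVP, in the gas phase, counted from the minimum at the reactant end of the path. This step's barrier is 57.8 kcal/mol and its reaction energy +31.3 kcal/mol. The saddle point has C7-C1 at 2.15 Å (bond order 0.37) and C4-C1 at 2.16 Å (bond order 0.39). There the two breaking bonds have come 61% of their way on the mean; in its class, 333 steps computed alike, the median is 58% and eight of ten lie between 56% and 60%: this step lies at the upper edge of that span. Of these steps the half with a reaction energy of +28.4 kcal/mol or under has its saddle points at a median of 57%, the other half at 58%: in this class the two halves do not part clearly; this step is of the more uphill half. The 87 classes computed alike, cut in three by their median reaction energies: in the most downhill third (-107.9 kcal/mol to -31.5 kcal/mol) the classes' saddle points lie at a median of 27%, in the middle third at 39%, in the third at the uphill end (-9.5 kcal/mol to +39.7 kcal/mol) at 51%; this step's class, at +28.4 kcal/mol, is of the last third; for related steps textbooks know this direction, the more downhill the earlier the saddle point, as the Hammond postulate. For steps of this kind the more reliable ωB97M-V/def2-TZVP puts the reaction energy about 4 kcal/mol lower than B3LYP-D3(BJ)/def2-SVP does, which would make it about +27 kcal/mol for this step. At ωB97M-V/def2-TZVP the median reaction energy for this step's class would be about +24 kcal/mol in place of +28.4 kcal/mol.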